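What can be read off the drawing before any number is asked for? The reactant is `CN(O)C1CCON1`, with labels `O[N:4]([CH3:1])[CH:7]1CCO[NH:8]1`. N4 bears a hydroxy group, the methyl carbon C1 and the ring carbon C7. C7 belongs to a five-membered ring and has as its ring neighbour N8, which carries H8 and is bonded to the ring oxygen. H1 is one of the hydrogens on C1.

Three products are drawn: `[CH:7]1=[N:8]OCC1`, `[CH2:1]=[N:4]O` and `[H][H]`. For that outcome C1-H1 breaks, N8-H8 breaks and C7-N4 breaks, while H8-H1 forms. C1-N4 rises to a double bond and C7-N8 rises to a double bond. The six atoms H1, C1, N4, C7, N8 and H8 close a ring at the transition state.

What would one make of this from the structures alone? The forecaster reasoned that two bonds to hydrogen would have to stretch at once while the carbon-nitrogen bond weakens. It reasoned that the new double bonds would repay the cost only toward the end, so the climb was expected to exceed that of ordinary pericyclic shifts. The forecaster pictured the light hydrogens moving ahead, so that H8-H1 would change before C7-N4. The forecaster inferred that the transition state would be late and that the path would run in two stages, hydrogen pairing and then fragmentation.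

Each of these claims needs a number, and a number needs its conventions. On the energies, unless something else is named, an energy here is an electronic energy at B3LYP-D3(BJ)/def2-SVP in the gas phase, and a barrier is counted from the minimum at the reactant end of the path. On the bonds, by bond order is meant the Wiberg bond order in the IAO basis, by charge the IAO charge.

Where do the four changing single bonds stand at a point near the start of the stretch? The calculation gives that at 24% of the stretch of the path in which the bonds change the electronic energy at B3LYP-D3(BJ)/def2-SVP in the gas phase is 32.8 kcal/mol above the minimum at the reactant end of the path, with H8-H1 at 1.65 Å (bond order 0.02), C1-H1 at 1.12 Å (0.91), C7-N4 at 2.02 Å (0.68), N8-H8 at 1.03 Å (0.87).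

The next thing to know is the position of the top of the path. On the position: the blind forecast that the transition state would be late does not hold: judged by how far the bond changes have come, the transition state is central.

How high is that top? The calculation gives a 63.0 kcal/mol barrier in electronic energy above the minimum at the reactant end of the path at B3LYP-D3(BJ)/def2-SVP in the gas phase. A second functional on the same geometries gives a 72.7 kcal/mol barrier in electronic energy above the minimum at the reactant end of the path at ωB97M-V/def2-TZVP//B3LYP-D3(BJ)/def2-SVP in the gas phase. On the height: the blind forecast of 62.0 kcal/mol for the barrier in electronic energy above the minimum at the reactant end of the path at B3LYP-D3(BJ)/def2-SVP in the gas phase came out 1.0 kcal/mol too low, which counts as a hit.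

Now the question of sequence, which the sceptic cares about, asked pair by pair. For the two bonds to hydrogen that are given up, along the path C1-H1 and N8-H8 change together. On the pairing of the hydrogens against the cleavage between ring and hydroxylamine nitrogen: the blind forecast that H8-H1 would change before C7-N4 along the path has the numbers leaning against it: they put C7-N4 ahead, though not by enough on every measure for a firm call.

Does the path show separate phases? On the shape: the forecast that the path would run in two stages does not hold: the path has a single stage.

What remains to check is the far end, where the two fragments and the new hydrogen molecule are to be looked at. There the calculation gives that at 97% of the stretch of the path in which the bonds change the electronic energy at B3LYP-D3(BJ)/def2-SVP in the gas phase is 43.8 kcal/mol above the minimum at the reactant end of the path, with H8-H1 at 0.80 Å (bond order 0.90), C1-H1 at 2.20 Å (0.03), C7-N4 at 2.41 Å (0.05), N8-H8 at 1.87 Å (0.07).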